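To the forecaster, the first thing to weigh in the structures was the pair of groups they carry. The step as drawn is `FC(F)(F)/[CH:7]=[CH:9]/[CH:6]=[CH2:8].O=C[CH:1]=[CH2:5]>>O=C[C@@H:1]1[CH2:8][CH:6]=[CH:9][C@@H:7](C(F)(F)F)[CH2:5]1`. The step drawn here, read from left to right, is a Diels-Alder reaction. Partner A is `[CH2:8]=[CH:6]/[CH:9]=[CH:7]/C(F)(F)F`, which bears C6, C7, C8 and C9, and partner B is `[CH2:5]=[CH:1]C=O`, which bears C1 and C5. Two bonds form, C8-C1 and C7-C5, and a six-membered ring closes, with the aldehyde group on C1 and the trifluoromethyl group on C7. C6-C9 rises to a double bond, while C8-C6, C9-C7 and C1-C5 each drop to a single bond.

What should the two groups do to the climb? The forecaster reasoned that the aldehyde group on C1 would polarize partner B and make C5 its more electrophilic end. It reasoned that the trifluoromethyl group on C7 would leave partner A electron-poor as well. The forecaster concluded that both partners would be deactivated (mistakenly in the case of partner B, since an aldehyde group normally activates a dienophile) and that the barrier should be hard to climb.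

What should that polarization do to the two forming bonds? The forecaster judged that C7 would be a hindered and electron-poor carbon. It reasoned that C7-C5 would therefore be the longer and less formed bond, and that C8-C1 would be the shorter and further advanced one.

And where along the path should the saddle point lie? The forecaster concluded that this pair of distances should place the transition state centrally between reactants and product.

Now the calculation, and the route it takes. The path runs in one stage. The saddle point belongs to the exo arrangement, with the aldehyde carbonyl group s-cis to the C1-C5 double bond, and its reacting atoms form a ring of six.

What do the two forming bonds measure there? The calculation sets C8-C1 measuring 1.54 Å at the product end of the path beside C8-C1 measuring 2.49 Å at the transition state. The forecast of 2.15 Å for C8-C1 was 0.34 Å too short. For the other forming bond, the optimised structure pairs C7-C5 measuring 1.54 Å at the product end of the path with C7-C5 measuring 2.11 Å at the transition state. The forecast of 2.45 Å for C7-C5 was 0.34 Å too long.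

How far have the bonds come at the saddle point? The terms need fixing here: bond orders are Wiberg bond orders in the IAO basis and charges are IAO charges, at B3LYP-D3(BJ)/def2-SVP. The forming bonds show a bond order of 0.25 for C8-C1 at the transition state and a bond order of 0.42 for C7-C5. The chain from C8 to C7 in partner A shows a bond order of 1.58 for C8-C6, a bond order of 1.36 for C6-C9 and a bond order of 1.43 for C9-C7. In partner B the computed structure has a bond order of 1.46 for C1-C5. C8-C1 has made 26% of its change in bond order, and C7-C5 has made 42% of its change in bond order. The two forming bonds have made 34% of their change in bond order on average. At the transition state, C8-C1 is less advanced than C7-C5, with a synchronicity of 0.75 at the transition state.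

Where does that leave the saddle point along the path? The blind forecast that the transition state would be central does not hold: the transition state is early.

Which way does charge go? The orbitals of the two separate molecules come in here. The calculation places the HOMO of partner A at -7.1 eV at B3LYP-D3(BJ)/def2-SVP and the LUMO of partner B at -2.1 eV at B3LYP-D3(BJ)/def2-SVP. The gap from the HOMO of partner B to the LUMO of partner A at B3LYP-D3(BJ)/def2-SVP, 5.4 eV, is larger than the gap from the HOMO of partner A to the LUMO of partner B at B3LYP-D3(BJ)/def2-SVP, 5.1 eV. Partner A has given up 0.08 e of charge at the transition state, and partner B has taken up 0.08 e of charge at the transition state.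

How high is the climb, and where does the step end? Energies are given in free energy (low modes after Grimme, 1 M) at ωB97M-V/def2-TZVP//B3LYP-D3(BJ)/def2-SVP in the gas phase, unless something else is named, and a barrier is counted from the separated molecules. The step ends with a reaction energy of -29.6 kcal/mol in free energy (low modes after Grimme, 1 M) between the separate, relaxed molecules of the two sides at ωB97M-V/def2-TZVP//B3LYP-D3(BJ)/def2-SVP in the gas phase.

Does a surrounding continuum alter the climb? Going from the gas phase to a conductor-like polarizable continuum model of acetonitrile at B3LYP-D3(BJ)/def2-SVP, in electronic energy, raises the barrier, counted from the separated molecules, by 1.1 kcal/mol. Going from the gas phase to a conductor-like polarizable continuum model of toluene at B3LYP-D3(BJ)/def2-SVP, in electronic energy, moves the barrier, counted from the separated molecules, by 0.6 kcal/mol, which counts as about the same.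

The last question is the barrier itself. With the saddle point and the minima on both sides kept as optimised at B3LYP-D3(BJ)/def2-SVP, the barrier in free energy (low modes after Grimme, 1 M) above the separated molecules in the gas phase comes to 24.3 kcal/mol at B3LYP-D3(BJ)/def2-SVP, 23.9 kcal/mol at B3LYP-D3(BJ)/6-31G(d), 26.3 kcal/mol at PBE0-D3(BJ)/def2-TZVP, 32.7 kcal/mol at ωB97X-D/def2-TZVP and 31.8 kcal/mol at ωB97M-V/def2-TZVP. The blind forecast of 28.0 kcal/mol for the barrier in free energy (low modes after Grimme, 1 M) above the separated molecules at ωB97M-V/def2-TZVP//B3LYP-D3(BJ)/def2-SVP in the gas phase was 3.8 kcal/mol too low.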